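`c1ccc(Cc2cccc[n:2]2)cc1.[CH2:4]1[O:3][O:7]1`

Note to self on the dioxirane and the benzylpyridine. The benzyl group sits on the ring carbon next to N2, and the other neighbour of N2 is an unsubstituted ring carbon. On the oxidant side, O3 and O7 are bonded to each other and both are bonded to C4, a methylene carbon, which closes a three-membered ring. Nothing but the two hydrogens sits on C4.

Step as drawn, with labels on the reacting atoms: `c1ccc(Cc2cccc[n:2]2)cc1.[CH2:4]1[O:3][O:7]1>>c1ccc(Cc2cccc[n+:2]2[O-:3])cc1.[CH2:4]=[O:7]`.

The step drawn here, read from left to right, is an oxidation of a pyridine at nitrogen to its N-oxide by a dioxirane.

Reading the two sides: N2-O3 forms, O3-O7 breaks and O3-C4 breaks. O7-C4 rises to a double bond, so C4 and O7 leave as formaldehyde. O3 stays on N2 with a formal negative charge, and N2 carries the formal positive charge.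

The forecaster reasoned that the lone pair on N2 would attack O3 along the line of the O3-O7 bond. It reasoned that this weak peroxide bond should be the acceptor and should stretch as N2-O3 forms. It thought O3-C4 a normal single bond that would give way only once O3 had been handed over to N2. It expected O3-O7 to change before O3-C4. The forecaster reasoned that a very reactive dioxirane and a good nucleophile should make for a moderate barrier. It expected a central transition state, with N2-O3 and O3-O7 both at intermediate progress. It pictured two stages through a single transition state, since O3-C4 cleavage should come in a separate phase.

Conventions for the rest of these notes: unless the sentence names something else, read every energy as electronic energy at B3LYP-D3(BJ)/def2-SVP in the gas phase and every barrier as measured from the complex of the two partners. By bond order is meant the Wiberg bond order in the IAO basis, by charge the IAO charge.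

On the way up, N2 and O3 are the atoms to watch: at 27% of the stretch of the path in which the bonds change, the electronic energy at B3LYP-D3(BJ)/def2-SVP in the gas phase is 11.8 kcal/mol above the complex of the two partners, with N2-O3 at 1.95 Å (bond order 0.33), O3-O7 at 1.79 Å (0.61), O3-C4 at 1.40 Å (0.92).

Where does the transition state lie? The transition state lies at 37% of the stretch of the path in which the bonds change. The blind forecast that the transition state would be central does not hold: at the transition state the three forming and breaking bonds stand, on average, at 34% of their change in bond order; under 40% counts as early and over 60% as late, so it is early; the per cent of the stretch measures something else, the place on the way.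

The climb to that saddle point has a barrier that comes to 23.0 kcal/mol above the complex of the two partners, in electronic energy at ωB97M-V/def2-TZVP//B3LYP-D3(BJ)/def2-SVP in the gas phase. The path's own profile shows a barrier that comes to 12.8 kcal/mol above the complex of the two partners, in electronic energy at B3LYP-D3(BJ)/def2-SVP in the gas phase. The blind forecast of 13.0 kcal/mol for the barrier in electronic energy above the complex of the two partners at B3LYP-D3(BJ)/def2-SVP in the gas phase turned out 0.2 kcal/mol too high, which counts as a hit.

Do the bonds change together or one after the other? The blind forecast that O3-O7 would change before O3-C4 along the path holds: along the path O3-C4 lags behind O3-O7. Bond by bond, O3-O7 reaches half of its change at 36% of the stretch of the path in which the bonds change, and O3-C4 reaches half of its change at 62% of that stretch. The blind forecast that the path would run in two stages does not hold: the path runs in one stage.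

Now O3-C4 is the bond to look at: at 49% of the stretch of the path in which the bonds change, the electronic energy at B3LYP-D3(BJ)/def2-SVP in the gas phase is 9.6 kcal/mol above the complex of the two partners, with N2-O3 at 1.65 Å (bond order 0.72), O3-O7 at 2.05 Å (0.28), O3-C4 at 1.52 Å (0.71).

From the point at 49% of that stretch the energy has 45.0 kcal/mol yet to fall to the minimum at the product end of the path. The calculation gives a -35.4 kcal/mol reaction energy between the minima at the two ends of the path, in electronic energy at B3LYP-D3(BJ)/def2-SVP in the gas phase.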